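Read as drawn, the reaction `Cl/[CH:8]=[CH:5]/[CH:7]=[CH2:4].CC(C)C(=O)[CH:1]=[CH2:6]>>CC(C)C(=O)[C@@H:1]1[C@@H:8](Cl)[CH:5]=[CH:7][CH2:4][CH2:6]1` places a chlorine atom on C8, one end of the chain C8, C5, C7, C4. The other end of that chain, C4, is a methylene end, and the inner carbons C5 and C7 carry only hydrogen. In the second molecule, the carbonyl group stands on C1 and bears an isopropyl group, while C6 is a methylene end. As drawn, from left to right, this step is a Diels-Alder reaction. Two bonds form, C4-C6 and C8-C1. C7-C5 rises to a double bond, and C4-C7, C5-C8 and C6-C1 each drop to a single bond. The product is a six-membered ring with the chlorine and the carbonyl group on neighbouring ring carbons. The saddle point discussed here is exo and s-cis, the latter with the carbonyl oxygen on the same side of its bond to C1 as the double bond C6-C1.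

From the structures one would expect the carbonyl group conjugated to C6-C1 to bring the barrier down relative to an unactivated alkene. The forecaster judged that the chlorine would add only slight activation on its side. The forecaster reasoned that turning two pi bonds into two sigma bonds should release a great deal of energy. It expected the two neighbouring substituents and some lost conjugation to trim that gain slightly.

How high is the climb to the saddle point? Energies are given in electronic energy at ωB97M-V/def2-TZVP//B3LYP-D3(BJ)/def2-SVP in the gas phase and a barrier is counted from the separated molecules, unless something else is named. The step in the calculation has a barrier that comes to 14.9 kcal/mol above the separated molecules, in electronic energy at ωB97M-V/def2-TZVP//B3LYP-D3(BJ)/def2-SVP in the gas phase. The blind forecast of 19.0 kcal/mol for the barrier in electronic energy above the separated molecules at ωB97M-V/def2-TZVP//B3LYP-D3(BJ)/def2-SVP in the gas phase came out 4.1 kcal/mol too high.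

The same saddle point can also be viewed through other methods. Level after level on the same structures (the saddle point and the minima on both sides, from B3LYP-D3(BJ)/def2-SVP), the barrier in electronic energy above the separated molecules in the gas phase reads 6.7 kcal/mol at B3LYP-D3(BJ)/def2-SVP, 11.2 kcal/mol at B3LYP-D3(BJ)/def2-TZVP, 5.2 kcal/mol at PBE0-D3(BJ)/def2-SVP, 15.4 kcal/mol at ωB97X-D/def2-TZVP and 14.9 kcal/mol at ωB97M-V/def2-TZVP. Taking the geometry's own level as the reference, from B3LYP-D3(BJ)/def2-SVP to B3LYP-D3(BJ)/def2-TZVP//B3LYP-D3(BJ)/def2-SVP the barrier, counted from the separated molecules, rises by 4.5 kcal/mol; both barriers are in electronic energy in the gas phase. Against that same reference, from B3LYP-D3(BJ)/def2-SVP to PBE0-D3(BJ)/def2-SVP//B3LYP-D3(BJ)/def2-SVP the barrier, counted from the separated molecules, falls by 1.5 kcal/mol; both barriers are in electronic energy in the gas phase. The third comparison of this kind runs as follows in the calculation: from B3LYP-D3(BJ)/def2-SVP to ωB97X-D/def2-TZVP//B3LYP-D3(BJ)/def2-SVP the barrier, counted from the separated molecules, rises by 8.7 kcal/mol; both barriers are in electronic energy in the gas phase.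

The last thing varied on this saddle point is the medium around it. The barrier, counted from the separated molecules, rises by 1.4 kcal/mol on the way from the gas phase into a conductor-like polarizable continuum model of acetonitrile, at B3LYP-D3(BJ)/def2-SVP, in electronic energy. Beside this stands the second continuum treatment: the barrier, counted from the separated molecules, rises by 1.2 kcal/mol on the way from the gas phase into the SMD (solvation model based on density) continuum model of acetonitrile, at B3LYP-D3(BJ)/def2-SVP, in electronic energy. For the other solvent, the barrier, counted from the separated molecules, moves by 0.8 kcal/mol on the way from the gas phase into a conductor-like polarizable continuum model of toluene, at B3LYP-D3(BJ)/def2-SVP, in electronic energy: the two values count as about the same. With its second treatment, the barrier, counted from the separated molecules, moves by 0.8 kcal/mol on the way from the gas phase into the SMD (solvation model based on density) continuum model of toluene, at B3LYP-D3(BJ)/def2-SVP, in electronic energy: the two values count as about the same.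

The step leads on to the ring. The path closes with a reaction energy that comes to -45.3 kcal/mol between the minima at the two ends of the path, in electronic energy at ωB97M-V/def2-TZVP//B3LYP-D3(BJ)/def2-SVP in the gas phase. Its minima also give a reaction energy that comes to -41.7 kcal/mol between the minima at the two ends of the path, in electronic energy at B3LYP-D3(BJ)/def2-SVP in the gas phase. The step also has a reaction energy that comes to -48.7 kcal/mol between the separate, relaxed molecules of the two sides, in electronic energy at ωB97M-V/def2-TZVP//B3LYP-D3(BJ)/def2-SVP in the gas phase. The blind forecast of -39.0 kcal/mol for the reaction energy in electronic energy between the separate, relaxed molecules of the two sides at ωB97M-V/def2-TZVP//B3LYP-D3(BJ)/def2-SVP in the gas phase came out 9.7 kcal/mol too high.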